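`C[C:3]#[N+:8][CH2-:2].C[C:7]#[C:1]c1ccccc1Cl>>C[C:3]1=[N:8][CH2:2][C:7](C)=[C:1]1c1ccccc1Cl`

`[CH:3]#[N+:8][CH2-:2].C[C:7]#[C:1]c1ccccc1Cl>>C[C:7]1=[C:1](c2ccccc2Cl)[CH:3]=[N:8][CH2:2]1`

As drawn, from left to right, either reaction is a 1,3-dipolar cycloaddition of a nitrile ylide to an alkyne.

The single change between the two structures stands on C3: the methyl member has a methyl group there, and the hydrogen member has a hydrogen atom. C3 is the nitrile carbon of the ylide and is bonded to N8, which carries the formal positive charge. N8 is also bonded to C2, a methylene end with the formal negative charge. The partner is the same alkyne in both members. C1 and C7 are the two carbons of its triple bond; C7 bears a methyl group, and C1 bears a benzene ring with a chlorine on the ring carbon next to the point of attachment. In both reactions two bonds form, C3-C1 and C2-C7, and no bond breaks outright. C1-C7 is a triple bond in the alkyne and a double bond in the product, and C3-N8 likewise goes from a triple bond to a double bond. The changed group sits directly on C3, an atom that takes on a new bond. Each product is a five-membered ring of C3, N8, C2, C7 and C1, with one carbon-nitrogen double bond and one carbon-carbon double bond, and C2 is the ring's methylene.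

Two barriers that lie 1.0 kcal/mol or less apart count as too close to call; the two barriers have the same kind of zero: the separated molecules; no structure is optimised anew for either level: the geometries are those of B3LYP-D3(BJ)/def2-SVP; the kind of energy and the medium stay the same throughout: electronic energy, in the gas phase. At M06-2X/def2-TZVP the barrier is 7.6 kcal/mol for the methyl member and 10.9 kcal/mol for the hydrogen member; the gap is 3.3 kcal/mol, and the lower barrier is the methyl member's. The methyl member's barrier stands at 7.4 kcal/mol and the hydrogen member's at 10.4 kcal/mol at ωB97M-V/def2-TZVP: the two lie 3.0 kcal/mol apart, and the methyl member has the lower barrier. Between M06-2X/def2-TZVP and ωB97M-V/def2-TZVP the two barriers move by -0.2 kcal/mol (the methyl member) and -0.5 kcal/mol (the hydrogen member); with its sign, as the hydrogen member's barrier less the methyl member's, the gap reads +3.3 kcal/mol and then +3.0 kcal/mol: a move of 0.3 kcal/mol. Across 173 counted pairs of 185 reactions in this class, a barrier's move has a median size of 0.4 kcal/mol, a gap's move one of 0.2 kcal/mol, and eight of ten gaps move by no more than 0.3 kcal/mol; counted over the 101 pairs whose gap is called at M06-2X/def2-TZVP: the same order at ωB97M-V/def2-TZVP in 97, the other order in none, too close to call in 4; the count takes in this pair too. If a further pair of this class is in question, the gap at M06-2X/def2-TZVP carries over to ωB97M-V/def2-TZVP as it is, within 0.3 kcal/mol in eight cases of ten; the barriers themselves move at least twice as far: 0.4 kcal/mol in the median against 0.2 kcal/mol; how true either level is lies outside these numbers. This pair's gap moves by 0.3 kcal/mol, within the allowance of 0.3 kcal/mol; the methyl member has the lower barrier at M06-2X/def2-TZVP and at ωB97M-V/def2-TZVP alike: the order holds.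

How often such an estimate holds was counted on some computed cases of the class; for further cases it may hold less often.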